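Notes to self, starting at the reactant end, with every bond still as drawn. The reactant is `N[C:1](=O)[CH:7](C(O)[C:8](O)=[O:2])[NH2:3]`. C7 is the carbon that carries the amino group (N3, with H3 on it) and the primary amide carbon C1. One carbon further along the chain, past the carbon with the hydroxyl group, sits the acid carbon C8 with its carbonyl oxygen O2. The product is `[H]/[N:3]=[CH:7]/C(O)[C:8](O)([OH:2])[C:1](N)=O`.

Reading the two structures against each other: C7-C1 breaks and C8-C1 forms, so the whole amide group moves from C7 to C8. N3-H3 breaks and O2-H3 forms, so the hydrogen goes from the amine nitrogen to the carbonyl oxygen. C7-N3 rises to a double bond, which leaves an imine at C7. C8-O2 drops to a single bond, which leaves C8 with two hydroxyl groups and the amide. The reacting atoms C1, C7, N3, H3, O2 and C8 form a ring of six atoms at the transition state.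

Questions to carry along the path. Does the amide group leave C7 and the hydrogen leave N3 in one go, or one after the other? Where on the path does the transition state lie? How high is the barrier? How does the molecule stand when the changes are almost done?

Conventions, so I do not mix things up later: the charges are IAO charges and the bond orders are of Wiberg's kind, in the IAO basis. And for the energies: unless something else is named, an energy here is an electronic energy at B3LYP-D3(BJ)/def2-SVP in the gas phase, and a barrier is counted from the minimum at the reactant end of the path.

Now the walk. The thing to look at in the middle of the path is C1, caught between its old partner C7 and its new partner C8, and beside it H3 between N3 and O2. In the calculation, 51% into the stretch of the path in which the bonds change, the electronic energy at B3LYP-D3(BJ)/def2-SVP in the gas phase stands at 65.8 kcal/mol above the minimum at the reactant end of the path; C8-C1 is 2.15 Å long (bond order 0.26), O2-H3 is 1.69 Å long (0.12), C7-C1 is 2.35 Å long (0.31), N3-H3 is 1.04 Å long (0.77).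

What about the sequence of carbon shift and hydrogen shift? The computed path says that along the path N3-H3 lags behind C7-C1. For the two bonds to H3, along the path N3-H3 and O2-H3 change together. Is there any resting place in between? The path runs in one stage.

Next question, the location of the top: the transition state lies at 60% of the stretch of the path in which the bonds change. The climb to it comes out as a 68.3 kcal/mol barrier in electronic energy above the minimum at the reactant end of the path at B3LYP-D3(BJ)/def2-SVP in the gas phase. A single-point check on the same geometries gives a 72.5 kcal/mol barrier in electronic energy above the minimum at the reactant end of the path at ωB97M-V/def2-TZVP//B3LYP-D3(BJ)/def2-SVP in the gas phase.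

What remains is the product end. Things to look at there: whether C1 has settled on C8, how distant C7 is from it, and on which atom H3 sits. At that end of the computed path, 99% into the stretch of the path in which the bonds change, the electronic energy at B3LYP-D3(BJ)/def2-SVP in the gas phase stands at 33.0 kcal/mol above the minimum at the reactant end of the path; C8-C1 is 1.68 Å long (bond order 0.81), O2-H3 is 1.00 Å long (0.71), C7-C1 is 2.64 Å long (0.01), N3-H3 is 1.67 Å long (0.16).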